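`[RhH2+:7]<-1<-2(<-[OH:5]C)(<-[P:3](C)(C)CCC[P:6]1(C)C)<-[CH2:4]=[CH:8]2[C@]1(O)[C@H]([C@@H](O[C@@H]1CO)n1cnc2c1ncnc2N)[OH:2]`

Start with what the step leaves alone: the sugar ring with its adenine base, hydroxymethyl arm and hydroxyl at O2, and the propane chain linking P3 and P6. Here is the whole step: `[RhH2+:7]<-1<-2(<-[OH:5]C)(<-[P:3](C)(C)CCC[P:6]1(C)C)<-[CH2:4]=[CH:8]2[C@]1(O)[C@H]([C@@H](O[C@@H]1CO)n1cnc2c1ncnc2N)[OH:2]>>[RhH+:7]<-1(<-[OH:5]C)([C@H:8]([C@@]2([C@H]([C@@H](O[C@@H]2CO)n2cnc3c2ncnc3N)[OH:2])O)[CH3:4])<-[P:6](C)(CCC[P:3]1(C)C)C`. What sits on the metal? At the start Rh7 carries bis(dimethylphosphino)propane and methanol; beside them you find H7, a further hydride and the alkene C4-C8, held side-on. The step is a hydride shift from a cationic rhodium dihydride to the end carbon of a bound alkene. At the start the alkene is already lined up with the bond from Rh7 to H7. The source of both energies and geometries is OrbMol v2, which is a neural network potential. The system is a singly charged cation, treated without a counterion. This is a single step of the cycle, from a complex treated as already formed.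

A forecaster was given the drawing, the type of step and a note on the start, and no number. The forecaster saw a crowded, electron-poor cation polarising its alkene strongly, with the aligned hydride needing little reorganisation to reach the end carbon, and judged the saddle early to middling and the barrier small. As the metal slid onto C8, next to the bulky quaternary sugar carbon, that load was thought to raise the barrier slightly and limit the stability of the product, while the remaining hydride was thought to ease the insertion. The methanol was taken for a spectator, and hydrogen bonding through H5 and the sugar hydroxyl was thought to change little. A carbon-hydrogen bond and a metal-alkyl bond replacing a metal-hydride bond and the hold on the alkene looked downhill, yet the product was a hindered, unsaturated secondary alkyl that could win back some stability through an agostic contact or the neighbouring hydroxyl oxygen, and the forecaster settled on moderate exothermicity. The metal-hydrogen bond was pictured as stretching only a little at the saddle, with the hydrogen still bridging and near the metal.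

Now turn to the calculation. How far does H7 leave the metal? At the start Rh7-H7 is 1.58 Å, at the saddle point 1.62 Å, at the end 1.87 Å. The guess of 1.69 Å for Rh7-H7 at the saddle turned out 0.07 Å too long. C4-H7 forms while Rh7-H7 and Rh7-C4 turn into an agostic contact. C4-H7 is 1.18 Å at the end. No length is given for C4-H7 at the saddle, where the method is less certain. The drawing omits it, but at the end H7 and C4 are still held by Rh7, an agostic contact. Rh7-C4 is 2.27 Å at the start, 2.25 Å at the transition state and 2.34 Å at the end. Rh7-C8 is 2.17 Å in the transition state and 2.08 Å at the end. C8-C4 passes from 1.38 Å through 1.42 Å at the transition state to 1.50 Å. At the start the angle C8-Rh7-H7 is about 100°, at the transition state about 85°, at the end 69°. Rh7-P6 runs from 2.37 Å through 2.34 Å in the transition structure to 2.23 Å, while Rh7-P3 runs from 2.25 Å through 2.29 Å at the saddle to 2.34 Å. What does the methanol do? The contact H5···O2 stays at 1.7 Å throughout.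

Next come the energies. OrbMol v2 aims to copy ωB97M-V/def2-TZVPD; a small network taught at this level on like steps corrected the electronic energies. Zero-point energy is missing from the electronic energies, while a hydrogen moves in this step. Numbers mean gas-phase electronic energy, counted from the starting minimum. The path climbs to a saddle point 2.9 kcal/mol above the start. A single initial conformer underlies the barrier. On the barrier the forecaster said 7.0 kcal/mol, which is 4.1 kcal/mol too high. From the end, you face a return barrier of 5.9 kcal/mol. The second minimum sits 3.0 kcal/mol below the first. The guess for the end minus the start, -6.0 kcal/mol, lay 3.0 kcal/mol too low. How far can you lean on these figures? One barrier of the step, forward or back, is near the error of the method. Forms with the ligands rearranged were not computed.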